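Of the bonds to be made and broken in `C[C@@H:7]1[S:4][CH:2]=[C:5]1C1OCCO1>>C/[CH:7]=[C:5](\C1OCCO1)[CH:2]=[S:4]`, S4-C7 is the one that breaks, and no two atoms that stand apart in the reactant become bonded. The step drawn here, read from left to right, is a four-electron ring opening of a 2H-thiete. The reactant, `C[C@@H:7]1[S:4][CH:2]=[C:5]1C1OCCO1`, is a four-membered ring of S4, C2, C5 and C7, with one double bond in it, between C2 and C5. S4 is bonded to C2 and C7 and carries nothing else. C7 is the stereocentre of the molecule: besides S4 and C5 it carries a methyl group and a hydrogen. C2 carries a hydrogen. C5 carries a five-membered cyclic acetal, bonded through the carbon that stands between its two oxygens. The product, `C/[CH:7]=[C:5](/[CH:2]=[S:4])C1OCCO1`, has no four-membered ring. S4-C2 rises to a double bond, and S4 is now the terminal sulfur of a thioaldehyde whose carbon, C2, bears a hydrogen. C5-C7 rises to a double bond, with the methyl group and a hydrogen on C7 and the acetal on C5, on the same side as the methyl group. C2-C5 drops to a single bond, and it links the new carbon-sulfur double bond to the new carbon-carbon double bond. In this class one molecule passes through the saddle point; level, geometries and harmonic frequencies: B3LYP-D3(BJ)/def2-SVP; an ideal gas, 298.15 K, 1 atm; barriers count from the reactant at its lowest located minimum. From electronic to Gibbs free energy a barrier adds three changes: zero-point energy, thermal enthalpy, and entropy times minus the temperature. This step's correction, -1.6 kcal/mol, is the barrier in free energy, 19.9 kcal/mol, less the electronic barrier, 21.5 kcal/mol. By itself the entropy term is -0.3 kcal/mol: on one molecule's way to the saddle point, translation and nearly all rotation stay as they were. With 106 of the class's steps counted the median correction is -1.2 kcal/mol; four in five range from -1.9 kcal/mol to -0.5 kcal/mol; the step told here lies inside that range. For a further step of the class: its electronic barrier less 1.2 kcal/mol, margin 0.7 kcal/mol: enough in at least four of five counted steps. For this step the median correction gives 20.3 kcal/mol, the computed barrier 19.9 kcal/mol: a gap of 0.4 kcal/mol, inside the margin.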